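How high is the barrier for `C[SiH:2](C)[CH2:9][C:5](c1ccccc1Cl)=[O:4]>>C[SiH:2](C)[O:4][C:5](c1ccccc1Cl)=[CH2:9]`, and what does its transition state look like?

Seeing these structures, the forecaster pictured Si2 as roughly pentacoordinate at the transition state, bridging C9 and O4. Before we follow that thought, let us read the drawing together. The step drawn here, read from left to right, is a 1,3-shift of a silyl group from carbon to oxygen. In the reactant, Si2 carries two methyl groups and a hydrogen, and its fourth bond runs to C9, the methylene carbon beside the carbonyl carbon C5. C5 also bears a phenyl ring with a chlorine next to the point of attachment. Going from left to right, Si2-O4 forms and Si2-C9 breaks, while C9-C5 rises to a double bond and C5-O4 drops to a single bond.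

Now take the forecaster's route to a barrier, one step at a time, using nothing but this drawing. The forecaster argued that silicon would accept such bridging readily. The bending at C9 and O4 should cost energy, and that cost should appear in the barrier. The chlorine was thought to make O4 a bit less nucleophilic, which should add slightly to the barrier. The forecaster guessed a single figure for the barrier from these points.

Next comes the look of the transition state. The forecaster reasoned that a silicon-oxygen bond would be much stronger than a silicon-carbon bond, so it expected the step to release energy. That alone would point to an early transition state. The forecaster argued that silicon could bridge only with both partial bonds well developed, so it expected a central transition state. It expected Si2-C9 to be stretched past its normal length and Si2-O4 to stand well beyond its normal length.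

With that reasoning in hand, we can open the calculation and take your questions in turn. For the energies, barriers are counted from the minimum at the reactant end of the path; unless something else is named they are given in electronic energy, in the gas phase, at ωB97M-V/def2-TZVP//B3LYP-D3(BJ)/def2-SVP. The saddle point on this path carries a single imaginary frequency of 415i cm-1. The height you asked about is a 29.2 kcal/mol barrier in electronic energy above the minimum at the reactant end of the path at ωB97M-V/def2-TZVP//B3LYP-D3(BJ)/def2-SVP in the gas phase. The blind forecast of 28.0 kcal/mol for the barrier in electronic energy above the minimum at the reactant end of the path at ωB97M-V/def2-TZVP//B3LYP-D3(BJ)/def2-SVP in the gas phase came out 1.2 kcal/mol too low, which counts as a hit. The calculation also yields a reaction energy in electronic energy between the minima at the two ends of the path at ωB97M-V/def2-TZVP//B3LYP-D3(BJ)/def2-SVP in the gas phase that comes to -9.3 kcal/mol.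

Now for the geometry, beginning with the breaking bond. The path opens with an Si2-C9 distance of 1.92 Å at the reactant end of the path and reaches an Si2-C9 distance of 2.27 Å at the transition state. The forecast of 2.30 Å for Si2-C9 came out 0.03 Å too long, which counts as a hit. On the forming side, the path ends with an Si2-O4 distance of 1.69 Å at the product end of the path, and the saddle point has an Si2-O4 distance of 1.95 Å at the transition state. The forecast of 1.95 Å for Si2-O4 came out exactly right, which counts as a hit. Now watch the motion across the saddle point. Si2-O4 makes up 30% of the stretching of the two forming and breaking bonds in the imaginary mode, and Si2-C9 makes up 70% of the stretching of the two forming and breaking bonds in the imaginary mode.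

Distances are one measure, and electrons give us another, so we need to define our terms: charges are IAO charges and bond orders are Wiberg bond orders in the IAO basis, at B3LYP-D3(BJ)/def2-SVP. Compare a charge of 0.97 e on Si2 at the reactant end of the path with a charge of 1.06 e on Si2 at the transition state. Beside those stand a charge of -0.42 e on O4 at the reactant end of the path and a charge of -0.52 e on O4 at the transition state. For the methylene carbon, the pair is a charge of -0.56 e on C9 at the reactant end of the path and a charge of -0.51 e on C9 at the transition state.

Last comes the second part of your question, the character of the transition state. The bonds to silicon show a bond order of 0.43 for Si2-O4 and a bond order of 0.38 for Si2-C9. The bonds beside them show a bond order of 1.38 for C9-C5 and a bond order of 1.33 for C5-O4. On a scale from reactant to product, Si2-O4 has covered 55% of the way to its product bond order, and Si2-C9 has covered 54% of the way to its product bond order. On average the two forming and breaking bonds stand at 55% of their change in bond order, with a synchronicity of 0.99 at the transition state. At the transition state, Si2-O4 and Si2-C9 are about equally far along, and along the path the bonds change in one stage. The blind forecast that the transition state would be central holds: the transition state is central.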